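What does "the barrier" mean for the reaction `Fc1ccccc1C[C:2]#[CH:1].Cl[B:6](Cl)[Cl:3]>>Fc1ccccc1C/[C:2](=[CH:1]/[Cl:3])[B:6](Cl)Cl`, and which values does it take?

C1 is the terminal carbon of the alkyne and carries one hydrogen. C2 is the internal alkyne carbon and carries a methylene group, and that group links it to a benzene ring with a fluorine on the ring carbon next to the point of attachment. B6 carries three chlorines, and Cl3 is one of them. Comparing the two sides of the drawing, C2-B6 and C1-Cl3 form and B6-Cl3 breaks, while C2-C1, drawn triple on the left, is drawn double on the right.

As drawn, from left to right, this step is a haloboration of an alkyne, boron and the halogen adding to one side over four centres.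

How high does the saddle point of this step lie? Does its height change with the kind of energy quoted? What do other levels of theory give on the same geometries, and what does a continuum medium do?

Unless something else is named, barriers are counted from the complex of the two partners and given in electronic energy, in the gas phase, at ωB97M-V/def2-TZVP//B3LYP-D3(BJ)/def2-SVP. For this saddle point, the calculation gives a 21.6 kcal/mol barrier in electronic energy above the complex of the two partners at ωB97M-V/def2-TZVP//B3LYP-D3(BJ)/def2-SVP in the gas phase.

Going one kind of energy on from there, the step has a 21.7 kcal/mol barrier in electronic energy with zero-point energy above the complex of the two partners at ωB97M-V/def2-TZVP//B3LYP-D3(BJ)/def2-SVP in the gas phase. The following kind brings a 20.7 kcal/mol barrier in enthalpy above the complex of the two partners at ωB97M-V/def2-TZVP//B3LYP-D3(BJ)/def2-SVP in the gas phase.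

The next quantity is the one that enters a rate expression: the difference in thermodynamic potential at constant temperature and pressure between the saddle point and the minimum it is counted from.

For this step, the calculation arrives at a 24.0 kcal/mol barrier in free energy (harmonic, 1 atm) above the complex of the two partners at ωB97M-V/def2-TZVP//B3LYP-D3(BJ)/def2-SVP in the gas phase. Another treatment of the low modes brings a 23.0 kcal/mol barrier in free energy (low modes after Grimme, 1 atm) above the complex of the two partners at ωB97M-V/def2-TZVP//B3LYP-D3(BJ)/def2-SVP in the gas phase. The other standard state gives a 24.0 kcal/mol barrier in free energy (harmonic, 1 M) above the complex of the two partners at ωB97M-V/def2-TZVP//B3LYP-D3(BJ)/def2-SVP in the gas phase and a 23.0 kcal/mol barrier in free energy (low modes after Grimme, 1 M) above the complex of the two partners at ωB97M-V/def2-TZVP//B3LYP-D3(BJ)/def2-SVP in the gas phase.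

The same structures can also be carried to other levels of theory. On the geometries optimised at B3LYP-D3(BJ)/def2-SVP, the saddle point's and those of the minima on both sides, the barrier in electronic energy above the complex of the two partners in the gas phase comes to 19.4 kcal/mol at B3LYP-D3(BJ)/def2-SVP, 17.6 kcal/mol at PBE0-D3(BJ)/def2-TZVP, 22.1 kcal/mol at ωB97X-D/6-311+G(d,p), 23.0 kcal/mol at ωB97X-D/def2-TZVP and 21.6 kcal/mol at ωB97M-V/def2-TZVP. Three shifts belong beside these values. From B3LYP-D3(BJ)/def2-SVP to PBE0-D3(BJ)/def2-TZVP//B3LYP-D3(BJ)/def2-SVP the barrier, counted from the complex of the two partners, falls by 1.8 kcal/mol; both barriers are in electronic energy in the gas phase. In the same comparison, from B3LYP-D3(BJ)/def2-SVP to ωB97X-D/6-311+G(d,p)//B3LYP-D3(BJ)/def2-SVP the barrier, counted from the complex of the two partners, rises by 2.7 kcal/mol; both barriers are in electronic energy in the gas phase. Likewise, from B3LYP-D3(BJ)/def2-SVP to ωB97X-D/def2-TZVP//B3LYP-D3(BJ)/def2-SVP the barrier, counted from the complex of the two partners, rises by 3.6 kcal/mol; both barriers are in electronic energy in the gas phase.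

The medium comes last, with two continuum models for each of two solvents. At B3LYP-D3(BJ)/def2-SVP, in electronic energy, a conductor-like polarizable continuum model of acetonitrile in place of the gas phase lowers the barrier, counted from the complex of the two partners, by 3.2 kcal/mol. For the second model of the same solvent, at B3LYP-D3(BJ)/def2-SVP, in electronic energy, the SMD (solvation model based on density) continuum model of acetonitrile in place of the gas phase lowers the barrier, counted from the complex of the two partners, by 3.8 kcal/mol. The other solvent gets the same two treatments. At B3LYP-D3(BJ)/def2-SVP, in electronic energy, a conductor-like polarizable continuum model of toluene in place of the gas phase lowers the barrier, counted from the complex of the two partners, by 1.7 kcal/mol. With its second model, at B3LYP-D3(BJ)/def2-SVP, in electronic energy, the SMD (solvation model based on density) continuum model of toluene in place of the gas phase lowers the barrier, counted from the complex of the two partners, by 2.2 kcal/mol.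

Where does the step lead? The step has a reaction energy that comes to -13.9 kcal/mol in electronic energy between the minima at the two ends of the path at B3LYP-D3(BJ)/def2-SVP in the gas phase. The same path has a reaction energy that comes to -12.2 kcal/mol in electronic energy between the minima at the two ends of the path at ωB97M-V/def2-TZVP//B3LYP-D3(BJ)/def2-SVP in the gas phase.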